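What do people mean by "the barrier" of this step, when several numbers get quoted for one saddle point?

Let us begin with the bonds, which you can read from the drawing, `COc1ccccc1[C:4](=[CH2:1])[CH2:8][O:2][C:7](C)=[S:6]>>COc1ccccc1[C:4]([CH2:1][S:6][C:7](C)=[O:2])=[CH2:8]`: S6-C1 forms and O2-C8 breaks. In the same step C7-O2 rises to a double bond while S6-C7 drops to a single bond, and along the carbon chain C8-C4 rises to a double bond while C4-C1 drops to a single bond. The aromatic ring on C4, with its methoxy group, keeps all its drawn bonds. Walk round the reacting atoms and you pass through O2, C7, S6, C1, C4 and C8; at the transition state they form a ring of six atoms, a chair. The step drawn here, read from left to right, is a concerted [3,3] rearrangement of an O-allylic thiono compound to the S-allylic thiolo compound.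

So there is one saddle point to ask about. How high does it stand? How does its height read in each kind of energy? And from which point is the count made? Keep those three questions apart.

Barriers are counted from the reactant at its lowest located minimum; unless something else is named they are given in electronic energy, in the gas phase, at ωB97M-V/def2-TZVP//B3LYP-D3(BJ)/def2-SVP. Start from the bare electronic energy: here the calculation finds a barrier in electronic energy above the reactant at its lowest located minimum at ωB97M-V/def2-TZVP//B3LYP-D3(BJ)/def2-SVP in the gas phase that comes to 35.1 kcal/mol.

Now take the kinds of energy one at a time. With zero-point energy included, the step shows a barrier in electronic energy with zero-point energy above the reactant at its lowest located minimum at ωB97M-V/def2-TZVP//B3LYP-D3(BJ)/def2-SVP in the gas phase that comes to 33.3 kcal/mol. Enthalpy is the next kind, and here the step has a barrier in enthalpy above the reactant at its lowest located minimum at ωB97M-V/def2-TZVP//B3LYP-D3(BJ)/def2-SVP in the gas phase that comes to 33.3 kcal/mol. Free energy comes next, and the harmonic treatment gives a barrier in free energy (harmonic, 1 atm) above the reactant at its lowest located minimum at ωB97M-V/def2-TZVP//B3LYP-D3(BJ)/def2-SVP in the gas phase that comes to 33.5 kcal/mol. Treating the low modes after Grimme brings a barrier in free energy (low modes after Grimme, 1 atm) above the reactant at its lowest located minimum at ωB97M-V/def2-TZVP//B3LYP-D3(BJ)/def2-SVP in the gas phase that comes to 33.4 kcal/mol.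

One choice remains. A standard state is the agreed concentration, or pressure, at which every dissolved or gaseous species is taken to stand when its free energy is quoted. The harmonic treatment, moved to the molar state, gives a barrier in free energy (harmonic, 1 M) above the reactant at its lowest located minimum at ωB97M-V/def2-TZVP//B3LYP-D3(BJ)/def2-SVP in the gas phase that comes to 33.5 kcal/mol. With the low modes after Grimme, the same move gives a barrier in free energy (low modes after Grimme, 1 M) above the reactant at its lowest located minimum at ωB97M-V/def2-TZVP//B3LYP-D3(BJ)/def2-SVP in the gas phase that comes to 33.4 kcal/mol. You can also read the passage between kinds as a shift, taken at the level of the geometry. Going from electronic energy to free energy (low modes after Grimme, 1 M) at B3LYP-D3(BJ)/def2-SVP in the gas phase lowers the barrier, counted from the reactant at its lowest located minimum, by 1.7 kcal/mol.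

From where is the count made? The drawing has one reactant molecule, `C=C(COC(C)=S)c1ccccc1OC`, and it goes over to `C=C(CSC(C)=O)c1ccccc1OC`. The minimum at the reactant end of the path is a starting point of its own. Counted from there, the step has a barrier in electronic energy above the minimum at the reactant end of the path at ωB97M-V/def2-TZVP//B3LYP-D3(BJ)/def2-SVP in the gas phase that comes to 35.1 kcal/mol.

And where does the step lead? The step carries a -9.1 kcal/mol reaction energy in electronic energy between the minima at the two ends of the path at B3LYP-D3(BJ)/def2-SVP in the gas phase. It also carries a -9.3 kcal/mol reaction energy in electronic energy between the minima at the two ends of the path at ωB97M-V/def2-TZVP//B3LYP-D3(BJ)/def2-SVP in the gas phase.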